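What does the aryl radical in `[CH2:1]=[CH:3]COc1c(F)c(C(c2sc(-c3cc(c(c(Cl)c3)O)Cl)cc2)=O)c(Cl)c[c:4]1>>c12c(F)c(C(c3ccc(-c4cc(Cl)c(c(Cl)c4)O)s3)=O)c(Cl)c[c:4]2[CH2:1][CH:3]CO1` do, and how high does the barrier lie?

Start with C4, the ring carbon that carries the open valence. On one side it has a ring carbon bearing hydrogen. On the other side stands the ring carbon bearing the allyloxy oxygen. From that oxygen, a methylene group leads to C3, and C3 is double-bonded to the terminal carbon C1. The remaining ring positions hold a fluorine, the ketone carbon and a chlorine, and none of these three groups sits on C4.

Now compare the two sides as drawn. C1-C4 forms, and C1-C3 turns into a single bond. In the product, C3 carries the open valence, while C1 is a ring methylene bonded to C4. The drawing shows an attack of an aryl radical on an allyl group that makes a six-membered ring.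

How far apart are C1 and C4 in the transition structure, and what has become of the double bond there? The transition state has C1-C4 at 2.33 Å at the transition state and a C1-C3 distance of 1.35 Å at the saddle point. For comparison, the reactant has C1-C3 of length 1.32 Å at the reactant end of the path. The product has C1-C4 at 1.51 Å at the product end and a C1-C3 distance of 1.48 Å at the product end of the path.

So how high is the climb to that transition state? For the energies, barriers count from the path's first minimum, as gas-phase free energy (Grimme's treatment of low modes, at 298 K and 1 atm). The origin of the structures and energies is a neural network potential named OrbMol v2. This step has a 5.8 kcal/mol barrier. And where does the step finish? The computation gives a -38.0 kcal/mol reaction energy between the minima at either end. One initial conformer stands behind the barrier. The potential was fitted to ωB97M-V with def2-TZVPD.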